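Which bonds have to be made and which broken can be read off the labels of this reaction: `O=[N+]([O-])[C:7](CCC/[CH:5]=[CH:6]/[CH:1]=[CH2:3])=[CH2:4]>>O=[N+]([O-])[C@:7]12CCC[C@@H:5]1[CH:6]=[CH:1][CH2:3][CH2:4]2`. As drawn, from left to right, this step is an intramolecular Diels-Alder reaction. Two carbon-carbon bonds have to be made, C3-C4 and C5-C7, and the drawing shows no bond that breaks outright. Three double bonds give way to single ones: C3-C1 drops to a single bond, C6-C5 drops to a single bond, and C4-C7 drops to a single bond. C1-C6, a single bond in the starting molecule, rises to a double bond.

The starting molecule is one unbranched chain of nine carbons, and C3 and C4 are its two methylene ends. From the C3 end, the four carbons C3, C1, C6 and C5 make up the diene, with a hydrogen on each of C1, C6 and C5. Three methylene groups then link C5 to C7. C7 carries the nitro group and no hydrogen, and its double bond runs out to the methylene end C4. The nitro group is drawn with a positive nitrogen and a negative oxygen, alike on both sides of the reaction.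

The product has two new rings that share the C5-C7 bond. The six-membered ring holds C3, C1, C6, C5, C7 and C4, with C1-C6 as its one double bond. The five-membered ring holds C5, C7 and the three methylene groups of the link. C7 now bears the nitro group and three ring carbons, C5 bears a hydrogen and three ring carbons, and both are drawn as stereocentres.

The geometries come from B3LYP-D3(BJ)/def2-SVP; the barriers, electronic energies in the gas phase, count from the reactant at its lowest located minimum. +5.1 kcal/mol: by so much this step's barrier moves from B3LYP-D3(BJ)/def2-SVP, 17.6 kcal/mol, to ωB97M-V/def2-TZVP, 22.7 kcal/mol. The 329 steps of its class computed alike show +5.0 kcal/mol in the median for that change, eight of ten between +4.1 kcal/mol and +6.1 kcal/mol: this step lies inside that span. A next step of this class computed alike: its barrier at B3LYP-D3(BJ)/def2-SVP plus the class's median, give or take 1.1 kcal/mol, is what to expect at ωB97M-V/def2-TZVP: it held in eight of ten or more of these steps. Tried on this step: 22.6 kcal/mol expected, 22.7 kcal/mol found at ωB97M-V/def2-TZVP: off by 0.1 kcal/mol, inside the allowance.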